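`FC(F)(F)[C:6](=[NH:8])[O:2][CH2:1]/[CH:5]=[CH:7]\c1cccc(Cl)c1`

A trifluoromethyl group sits on C6, the carbon that carries both N8 and O2. A chlorophenyl ring sits on C7, the alkene carbon bonded to C5, and C1 is a methylene end bound to O2. The ring and C1 stand cis across the double bond between C5 and C7. The step as drawn is `FC(F)(F)[C:6](=[NH:8])[O:2][CH2:1]/[CH:5]=[CH:7]\c1cccc(Cl)c1>>FC(F)(F)[C:6]([NH:8][C@H:7](c1cccc(Cl)c1)[CH:5]=[CH2:1])=[O:2]`.

The step drawn here, read from left to right, is a [3,3]-sigmatropic rearrangement of an allylic imidate to an amide (the Overman type).

Which bonds change? N8-C7 forms and O2-C1 breaks. C6-O2 rises to a double bond and N8-C6 drops to a single bond. C1-C5 rises to a double bond and C5-C7 drops to a single bond. The reacting atoms form a ring of six atoms at the transition state, a chair.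

What should the exchange of bonds be worth? From the structures one would expect the change from imidate to amide to release a good deal of energy, with a strong carbon-oxygen double bond gained. The forecaster reasoned that the lost conjugation between alkene and chlorophenyl ring would trim that gain. It expected the trade of an internal alkene for a terminal vinyl group to trim it further.

And the climb? The forecaster argued that the cis alkene would force the aryl group on C7 into a pseudoaxial position at some cost. It reasoned that the trifluoromethyl group on C6 should weaken the carbon-oxygen bond somewhat. The aryl group was thought to help by stabilising partial positive character on C7. The forecaster judged this cost against those two aids to reach its figure.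

How high is the barrier, then? For the count, barriers are counted from the reactant at its lowest located minimum; unless something else is named they are given in electronic energy, in the gas phase, at ωB97M-V/def2-TZVP//B3LYP-D3(BJ)/def2-SVP. The calculation gives a 38.8 kcal/mol barrier in electronic energy above the reactant at its lowest located minimum at ωB97M-V/def2-TZVP//B3LYP-D3(BJ)/def2-SVP in the gas phase. The blind forecast of 30.0 kcal/mol for the barrier in electronic energy above the reactant at its lowest located minimum at ωB97M-V/def2-TZVP//B3LYP-D3(BJ)/def2-SVP in the gas phase came out 8.8 kcal/mol too low.

Does the starting point matter? The minimum at the reactant end of the path is a starting point of its own, and from it the same saddle point has a 29.6 kcal/mol barrier in electronic energy above the minimum at the reactant end of the path at ωB97M-V/def2-TZVP//B3LYP-D3(BJ)/def2-SVP in the gas phase.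

What do other levels make of the same geometries? With the saddle point and the minima on both sides kept as optimised at B3LYP-D3(BJ)/def2-SVP, the barrier in electronic energy above the reactant at its lowest located minimum in the gas phase comes to 33.9 kcal/mol at B3LYP-D3(BJ)/def2-SVP, 40.0 kcal/mol at M06-2X/6-311+G(d,p), 42.4 kcal/mol at M06-2X/6-31G(d) and 38.8 kcal/mol at ωB97M-V/def2-TZVP. In electronic energy in the gas phase, the change from B3LYP-D3(BJ)/def2-SVP to M06-2X/6-311+G(d,p)//B3LYP-D3(BJ)/def2-SVP raises the barrier, counted from the reactant at its lowest located minimum, by 6.1 kcal/mol. Likewise, in electronic energy in the gas phase, the change from B3LYP-D3(BJ)/def2-SVP to M06-2X/6-31G(d)//B3LYP-D3(BJ)/def2-SVP raises the barrier, counted from the reactant at its lowest located minimum, by 8.5 kcal/mol.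

Where does the step lead? The step leads to a reaction energy in electronic energy between the separate, relaxed molecules of the two sides at ωB97M-V/def2-TZVP//B3LYP-D3(BJ)/def2-SVP in the gas phase that comes to -15.3 kcal/mol. The blind forecast of -13.0 kcal/mol for the reaction energy in electronic energy between the separate, relaxed molecules of the two sides at ωB97M-V/def2-TZVP//B3LYP-D3(BJ)/def2-SVP in the gas phase came out 2.3 kcal/mol too high. Beside it stands a reaction energy in electronic energy between the minima at the two ends of the path at ωB97M-V/def2-TZVP//B3LYP-D3(BJ)/def2-SVP in the gas phase that comes to -24.5 kcal/mol. Next comes a reaction energy in electronic energy between the minima at the two ends of the path at B3LYP-D3(BJ)/def2-SVP in the gas phase that comes to -25.7 kcal/mol.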